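`C[C@H:6]([CH2:4][CH:3]=O)[CH2:7]N`

Four atoms, C3, C4, C6 and C7, make up the ring of reacting atoms at the saddle point of this fragmentation. In the reactant `C[C@H:6]([CH2:4][CH:3]=O)[CH2:7]N` the carbon C6 bears a methyl group, the aminomethyl carbon C7 and the methylene C4, and C4 in turn is joined to the aldehyde carbon C3. The step `C[C@H:6]([CH2:4][CH:3]=O)[CH2:7]N>>C[CH:6]=[CH2:4].N[CH2:7][CH:3]=O` exchanges partners within this set of atoms. C6-C7 breaks and C4-C3 breaks, C7-C3 forms, and C6-C4 rises to a double bond. Propene, `[CH2:4]=[CH:6]C`, leaves with C6 and C4, while C7 and C3 end up joined in the amino aldehyde `NCC=O`.

The saddle point and the minima on both sides of it were optimised at B3LYP-D3(BJ)/def2-SVP; the two other levels considered enter as single points on those structures. Two questions are open for a reader who meets such a barrier in a paper. How high is the barrier of this exchange of two carbon-carbon single bonds? And by how much does the quoted number differ among these three levels?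

As to the convention, barriers are counted from the minimum at the reactant end of the path; unless something else is named they are given in electronic energy, in the gas phase, at B3LYP-D3(BJ)/def2-SVP.

The shifts come before the barriers themselves. For the dispersion correction, at B3LYP-D3(BJ)/def2-SVP, in electronic energy, the D3(BJ) dispersion term moves the barrier, counted from the minimum at the reactant end of the path, by 0.1 kcal/mol, which counts as about the same. The other level differs from the geometry's own in both respects that its name carries: set against B3LYP-D3(BJ)/def2-SVP, M06-2X/def2-TZVP//B3LYP-D3(BJ)/def2-SVP raises the barrier, counted from the minimum at the reactant end of the path, by 1.5 kcal/mol, both in electronic energy in the gas phase.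

What is shown concerns this one saddle point and these three levels only. For the cleavage of `C[C@@H](CN)CC=O`, the barrier in electronic energy above the minimum at the reactant end of the path in the gas phase, always with the saddle point and the minima on both sides as optimised at B3LYP-D3(BJ)/def2-SVP, comes to 86.2 kcal/mol at B3LYP-D3(BJ)/def2-SVP, 86.4 kcal/mol at B3LYP/def2-SVP and 87.8 kcal/mol at M06-2X/def2-TZVP.

The reaction energies are a separate matter. At the geometry's own level the calculation yields a reaction energy in electronic energy between the minima at the two ends of the path at B3LYP-D3(BJ)/def2-SVP in the gas phase that comes to 21.6 kcal/mol. With the dispersion term left out, the corresponding quantity is a reaction energy in electronic energy between the minima at the two ends of the path at B3LYP/def2-SVP//B3LYP-D3(BJ)/def2-SVP in the gas phase that comes to 19.2 kcal/mol. The third level completes the set with a reaction energy in electronic energy between the minima at the two ends of the path at M06-2X/def2-TZVP//B3LYP-D3(BJ)/def2-SVP in the gas phase that comes to 21.6 kcal/mol.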